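The bonds to be made and broken in `COC[CH2:6][OH:3].COC[C:7](C)=[O:1]>>COC[CH:6]=[O:3].COC[C@@H:7](C)[OH:1]` are these: H6-C7 and H3-O1 form, H6-C6 and O3-H3 break. The step drawn here, read from left to right, is an uncatalysed transfer of two hydrogens from an alcohol to a carbonyl group. Read off the structures, C6 hands H6 to C7, and O3 hands H3 to O1. C6-O3 rises to a double bond, and C7-O1 drops to a single bond. Both reacting carbons bear a methoxymethyl group, and C7 bears a methyl group as well. The products are the aldehyde `COC[CH:6]=[O:3]` and the secondary alcohol `COC[C@@H:7](C)[OH:1]`, in which C7 carries the former H6 and is a stereocentre.

How high does the saddle point of this step stand, and what separates the two sides? What do other levels give for the same structures, and how far does each stand from the level at which those structures were found? The saddle point and the minima on both sides were optimised at B3LYP-D3(BJ)/def2-SVP, and every other level in this discussion is a single point on those structures. Here the level is B3LYP-D3(BJ)/def2-SVP in the gas phase, energies are told in electronic energy and a barrier is measured from the separated molecules, save where something else is named. For the saddle point of this step, the calculation finds a barrier that comes to 22.2 kcal/mol above the separated molecules, in electronic energy at B3LYP-D3(BJ)/def2-SVP in the gas phase. For the balance between the two sides, the computed value is a reaction energy that comes to 4.5 kcal/mol between the separate, relaxed molecules of the two sides, in electronic energy at B3LYP-D3(BJ)/def2-SVP in the gas phase.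

What does B3LYP/6-31G(d) make of the saddle point? Here the calculation arrives at a barrier that comes to 32.5 kcal/mol above the separated molecules, in electronic energy at B3LYP/6-31G(d)//B3LYP-D3(BJ)/def2-SVP in the gas phase. The two sides of the step come out with a reaction energy that comes to 5.1 kcal/mol between the separate, relaxed molecules of the two sides, in electronic energy at B3LYP/6-31G(d)//B3LYP-D3(BJ)/def2-SVP in the gas phase. In electronic energy in the gas phase, the change from B3LYP-D3(BJ)/def2-SVP to B3LYP/6-31G(d)//B3LYP-D3(BJ)/def2-SVP raises the barrier, counted from the separated molecules, by 10.3 kcal/mol.

Two levels remain. What does ωB97X-D/6-311+G(d,p) give for the same saddle point? This single point yields a barrier that comes to 30.9 kcal/mol above the separated molecules, in electronic energy at ωB97X-D/6-311+G(d,p)//B3LYP-D3(BJ)/def2-SVP in the gas phase. Its counterpart for the two sides is a reaction energy that comes to 5.1 kcal/mol between the separate, relaxed molecules of the two sides, in electronic energy at ωB97X-D/6-311+G(d,p)//B3LYP-D3(BJ)/def2-SVP in the gas phase. In electronic energy in the gas phase, the change from B3LYP-D3(BJ)/def2-SVP to ωB97X-D/6-311+G(d,p)//B3LYP-D3(BJ)/def2-SVP raises the barrier, counted from the separated molecules, by 8.7 kcal/mol.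

And what does ωB97M-V/def2-TZVP, the last level to take, give for the same saddle point? Its saddle point comes with a barrier that comes to 31.7 kcal/mol above the separated molecules, in electronic energy at ωB97M-V/def2-TZVP//B3LYP-D3(BJ)/def2-SVP in the gas phase. For the two sides it has a reaction energy that comes to 4.7 kcal/mol between the separate, relaxed molecules of the two sides, in electronic energy at ωB97M-V/def2-TZVP//B3LYP-D3(BJ)/def2-SVP in the gas phase. In electronic energy in the gas phase, the change from B3LYP-D3(BJ)/def2-SVP to ωB97M-V/def2-TZVP//B3LYP-D3(BJ)/def2-SVP raises the barrier, counted from the separated molecules, by 9.5 kcal/mol.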